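`[CH2:7]=[CH:8][O-:10].C[C:1]1=[CH:2]CC[C:9]1=[O:4]`

Let's begin at the reactant end of the path, where C7 and C2 are still unbonded and everything stands as on the left of this scheme: `[CH2:7]=[CH:8][O-:10].C[C:1]1=[CH:2]CC[C:9]1=[O:4]>>C[C:1]1=[C:9]([O-:4])CC[C@H:2]1[CH2:7][CH:8]=[O:10]`.

Take the left side first. You have two species there. The anion has just two carbons and one oxygen: C7 is a methylene end, doubly bonded to C8, and C8 carries O10, on which the negative charge is drawn. The neutral partner is a five-membered ring. Walk round it and you meet C1, which bears a methyl group, then C2, then two methylene carbons, then C9, which is bonded back to C1. C1 and C2 are joined by a double bond, and C9 carries O4 as a carbonyl oxygen.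

Now, what differs on the right? C7-C2 is the one new bond, and it forms in this step. Read the rest of the drawing atom by atom. C7-C8 drops to a single bond, and C8-O10 rises to a double bond, so the two-carbon fragment now ends as an aldehyde group. C2-C1 drops to a single bond, C1-C9 rises to a double bond, and C9-O4 drops to a single bond, which leaves the negative charge drawn on O4. The ring stays five-membered, and C2 now carries C7 and one hydrogen.

As drawn, from left to right, this step is a Michael addition of an enolate or phenolate through carbon.

Keep your eye on C7 and C2 from here on. A word on the numbers: what follows is electronic energy at B3LYP-D3(BJ)/ma-def2-SVP (with p functions on hydrogen) in a conductor-like polarizable continuum model of dimethyl sulfoxide wherever nothing else is named, with each barrier counted from the complex of the two partners; the geometries were optimised in that medium too. Also, the charges are IAO charges and the bond orders are of Wiberg's kind, in the IAO basis.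

How far apart are C7 and C2 near the start? 1% into the stretch of the path in which the bonds change, the electronic energy at B3LYP-D3(BJ)/ma-def2-SVP (with p functions on hydrogen) in a conductor-like polarizable continuum model of dimethyl sulfoxide stands at 2.0 kcal/mol above the complex of the two partners; C7-C2 is 2.87 Å long (bond order 0.05). The path has a single stage.

Where does the transition state lie? The transition state comes at 57% of the stretch of the path in which the bonds change. Judged by how far the bond changes have come, the transition state is central.

And what does C7-C2 look like there? 57% into the stretch of the path in which the bonds change, the electronic energy at B3LYP-D3(BJ)/ma-def2-SVP (with p functions on hydrogen) in a conductor-like polarizable continuum model of dimethyl sulfoxide stands at 6.9 kcal/mol above the complex of the two partners; C7-C2 is 2.20 Å long (bond order 0.38).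

How high is that saddle point? The calculation finds a 6.9 kcal/mol barrier in electronic energy above the complex of the two partners at B3LYP-D3(BJ)/ma-def2-SVP (with p functions on hydrogen) in a conductor-like polarizable continuum model of dimethyl sulfoxide. Beside it stands a 12.7 kcal/mol barrier in electronic energy above the complex of the two partners at ωB97M-V/def2-TZVP//B3LYP-D3(BJ)/ma-def2-SVP (with p functions on hydrogen) in a conductor-like polarizable continuum model of dimethyl sulfoxide.

Where does C7-C2 reach half of its change? C7-C2 reaches half of its change at 64% of the stretch of the path in which the bonds change.

Now look at C7-C2 once more. 97% into the stretch of the path in which the bonds change, the electronic energy at B3LYP-D3(BJ)/ma-def2-SVP (with p functions on hydrogen) in a conductor-like polarizable continuum model of dimethyl sulfoxide stands at 3.9 kcal/mol below the complex of the two partners; C7-C2 is 1.67 Å long (bond order 0.88). At 97% of that stretch the path is not yet at its end: the energy there lies 2.9 kcal/mol above the minimum at the product end of the path. The step has a reaction energy in electronic energy between the minima at the two ends of the path at B3LYP-D3(BJ)/ma-def2-SVP (with p functions on hydrogen) in a conductor-like polarizable continuum model of dimethyl sulfoxide that comes to -6.8 kcal/mol.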